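In `C[C@H:8](Oc1ccccc1)/[CH:5]=[CH:4]\[CH:9]=[CH2:6]` the carbon C8 carries four different things: a methyl group, a phenoxy group, the hydrogen H8 and the chain that starts at C5. That chain runs C5, C4, C9, C6, with double bonds drawn between C5 and C4 and between C9 and C6, and C6 is a terminal methylene end. The inner double bond has its two chain substituents on the same side.

What has to happen to reach `C/[C:8](Oc1ccccc1)=[CH:5]\[CH:4]=[CH:9]/[CH3:6]`? H8-C8 breaks and H8-C6 forms, so the hydrogen passes from one end of the five-carbon chain to the other. C8-C5 rises to a double bond, C5-C4 drops to a single bond, C4-C9 rises to a double bond and C9-C6 drops to a single bond. The phenoxy group and the methyl group stay on C8, which is now an alkene carbon, and C6 becomes a methyl group. The phenyl ring takes no part in the bond changes.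

On which structures do the energies stand? The saddle point and the minima on both sides were optimised at B3LYP-D3(BJ)/def2-SVP in the gas phase; every other level named below is a single point on those structures. As a convention for what comes next, energies are given in electronic energy at B3LYP-D3(BJ)/def2-SVP in the gas phase, unless something else is named, and a barrier is counted from the reactant at its lowest located minimum.

How high is the barrier at the level of the geometries, and what do the other levels give for the same saddle point? For the hydrogen shift the optimisation level yields a barrier in electronic energy above the reactant at its lowest located minimum at B3LYP-D3(BJ)/def2-SVP in the gas phase that comes to 33.1 kcal/mol. With the next level the same step has a barrier in electronic energy above the reactant at its lowest located minimum at M06-2X/6-31G(d)//B3LYP-D3(BJ)/def2-SVP in the gas phase that comes to 36.2 kcal/mol. A third level assigns it a barrier in electronic energy above the reactant at its lowest located minimum at ωB97X-D/def2-SVP//B3LYP-D3(BJ)/def2-SVP in the gas phase that comes to 34.8 kcal/mol. Exchanging only the basis set in that name leads to a barrier in electronic energy above the reactant at its lowest located minimum at ωB97X-D/def2-TZVP//B3LYP-D3(BJ)/def2-SVP in the gas phase that comes to 36.7 kcal/mol. The remaining level returns a barrier in electronic energy above the reactant at its lowest located minimum at ωB97M-V/def2-TZVP//B3LYP-D3(BJ)/def2-SVP in the gas phase that comes to 37.3 kcal/mol.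

Where does the product lie against the reactant? At the level of the geometries the step has a reaction energy of -6.0 kcal/mol in electronic energy between the separate, relaxed molecules of the two sides at B3LYP-D3(BJ)/def2-SVP in the gas phase. The single points then give a reaction energy of -5.1 kcal/mol in electronic energy between the separate, relaxed molecules of the two sides at M06-2X/6-31G(d)//B3LYP-D3(BJ)/def2-SVP in the gas phase, followed by a reaction energy of -5.8 kcal/mol in electronic energy between the separate, relaxed molecules of the two sides at ωB97X-D/def2-SVP//B3LYP-D3(BJ)/def2-SVP in the gas phase. The two remaining levels give a reaction energy of -5.0 kcal/mol in electronic energy between the separate, relaxed molecules of the two sides at ωB97X-D/def2-TZVP//B3LYP-D3(BJ)/def2-SVP in the gas phase and a reaction energy of -4.5 kcal/mol in electronic energy between the separate, relaxed molecules of the two sides at ωB97M-V/def2-TZVP//B3LYP-D3(BJ)/def2-SVP in the gas phase.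

How far does each barrier stand from that of the geometries' own level? In electronic energy in the gas phase, the change from B3LYP-D3(BJ)/def2-SVP to M06-2X/6-31G(d)//B3LYP-D3(BJ)/def2-SVP raises the barrier, counted from the reactant at its lowest located minimum, by 3.1 kcal/mol. In electronic energy in the gas phase, the change from B3LYP-D3(BJ)/def2-SVP to ωB97X-D/def2-SVP//B3LYP-D3(BJ)/def2-SVP raises the barrier, counted from the reactant at its lowest located minimum, by 1.7 kcal/mol. In electronic energy in the gas phase, the change from B3LYP-D3(BJ)/def2-SVP to ωB97X-D/def2-TZVP//B3LYP-D3(BJ)/def2-SVP raises the barrier, counted from the reactant at its lowest located minimum, by 3.6 kcal/mol. In electronic energy in the gas phase, the change from B3LYP-D3(BJ)/def2-SVP to ωB97M-V/def2-TZVP//B3LYP-D3(BJ)/def2-SVP raises the barrier, counted from the reactant at its lowest located minimum, by 4.2 kcal/mol.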